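`N#CC[N:1]=[N+:4]=[N-:7].C[C:5](C1CC1)=[CH2:6]`

Note to self, start from the substituents. N1 of the azide carries a cyanomethyl group: a methylene carbon with a cyano group on it, so the cyano group stands one carbon away from the reacting nitrogen. N1 is the substituted end of the chain N1, N4, N7; as drawn, N4 has the formal plus charge and N7, the bare terminal nitrogen, has the formal minus. The alkene has a bare methylene end, C6, with two hydrogens, while C5 has no hydrogen at all and carries a methyl group and a cyclopropyl ring, three carbons joined to C5 through one of them. The reaction as drawn: `N#CC[N:1]=[N+:4]=[N-:7].C[C:5](C1CC1)=[CH2:6]>>C[C@:5]1(C2CC2)[N:7]=[N:4][N:1](CC#N)[CH2:6]1`. The step drawn here, read from left to right, is a 1,3-dipolar cycloaddition of an azide to an alkene. Now pair the ends: the substituted nitrogen N1 meets the methylene end, and the terminal nitrogen N7 meets the substituted carbon. Two bonds form, N1-C6 and N7-C5. N1-N4 drops to a single bond, and C6-C5 drops to a single bond. N4-N7 is drawn as a double bond on both sides of the arrow. At the transition state the reacting atoms form a ring of five atoms. New in the product is a ring of five atoms, three nitrogens in a row and two carbons, with the formal charges gone. C5 is now a stereocentre bearing the methyl group, the cyclopropyl ring, N7 and C6. The cyano group and the cyclopropyl ring stay as drawn. Electronic energies in the gas phase, barriers from the separated molecules; both levels on geometries from B3LYP-D3(BJ)/def2-SVP. -2.6 kcal/mol: by so much this step's barrier moves from M06-2X/def2-TZVP, 21.5 kcal/mol, to ωB97M-V/def2-TZVP, 18.9 kcal/mol. Over 443 steps of the class, computed alike, that change has a median of -2.4 kcal/mol; its middle eight tenths run from -2.7 kcal/mol to -1.9 kcal/mol: this step lies inside that span. What to allow for on a next step of this class computed alike: 0.5 kcal/mol around the barrier at M06-2X/def2-TZVP with the class's median added, as in eight of ten or more of these steps. Held against this step: the sum, 19.1 kcal/mol, lies 0.2 kcal/mol from the barrier at ωB97M-V/def2-TZVP, 18.9 kcal/mol: inside the allowance.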